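`C[C@H:8]1[O:5][C:6](=O)[CH2:3][CH:1]=[C:9]1Cc1ccccc1`

A methyl group and one hydrogen sit on C8 of `C[C@H:8]1[O:5][C:6](=O)[CH2:3][CH:1]=[C:9]1Cc1ccccc1`, a benzyl group sits on C9, and C1 carries one hydrogen. That molecule is a six-membered ring of five carbons and one oxygen, with a carbonyl group as a ring member. On the other side of the arrow stand two molecules, the diene `C/[CH:8]=[C:9](\Cc1ccccc1)[CH:1]=[CH2:3]` and carbon dioxide, `O=[C:6]=[O:5]`. The step drawn here, read from left to right, is a retro-hetero-Diels-Alder loss of carbon dioxide from a 3,6-dihydro-2-pyranone to a diene.

Read from the oxygen, the reactant runs like this: O5 is bonded to C8 and to the carbonyl carbon C6, C6 is bonded to the methylene carbon C3, C3 is bonded to C1, C1 is joined to C9 by the carbon-carbon double bond of the ring, and C9 is bonded to C8. Two single bonds of the ring are gone on the product side. C3-C6 breaks, which parts the carbonyl carbon from the methylene carbon. C8-O5 breaks, which parts the ring oxygen from the carbon bearing the methyl group. No pair of atoms that stood apart in the reactant is newly bonded on the product side. The other changes lie in bonds that were already there. C1-C9 drops to a single bond. C3-C1 rises to a double bond. C9-C8 rises to a double bond. O5-C6 rises to a double bond, and C6 ends with two carbon-oxygen double bonds, one to O5 and one to its carbonyl oxygen. C8 is a stereocentre in the reactant and an alkene carbon in the diene.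

All energies are electronic energies in the gas phase; the geometries come from B3LYP-D3(BJ)/def2-SVP and stay the same at both levels; a reaction energy is the difference between the separate, relaxed molecules of the two sides. This step's reaction energy reads 4.7 kcal/mol at B3LYP-D3(BJ)/def2-SVP and -1.5 kcal/mol at B3LYP-D3(BJ)/def2-TZVP; the shift is -6.2 kcal/mol; the reaction energy's sign turns between the two levels. Over 492 counted steps of this class, the median shift is -6.4 kcal/mol, with eight of ten between -7.1 kcal/mol and -5.9 kcal/mol; among those counted, this step lies inside that span. Given a further step of the class, the reaction energy at B3LYP-D3(BJ)/def2-TZVP is estimated as the one at B3LYP-D3(BJ)/def2-SVP less 6.4 kcal/mol, give or take 0.7 kcal/mol, as far as that span reaches from the median; that margin is on the change of level alone. Worked on this step, 4.7 kcal/mol less 6.4 kcal/mol makes -1.7 kcal/mol, against -1.5 kcal/mol at B3LYP-D3(BJ)/def2-TZVP, 0.2 kcal/mol away, inside the margin. On the same geometries ωB97M-V/def2-TZVP gives this step a reaction energy of +5.0 kcal/mol. Whether the step is uphill or downhill therefore depends on the level.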